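`N#CC[C:8]#[CH:9].C[BH:7]C`

Notes to self, drawing first. C9 is the terminal alkyne carbon and still carries its own hydrogen. C8 is the internal alkyne carbon, and the methylene next to it carries the cyano group. B7 has two methyl groups and H7 on it.

As drawn: `N#CC[C:8]#[CH:9].C[BH:7]C>>C[B:7](C)/[CH:9]=[CH:8]/CC#N`.

Reading across, C9-B7 forms, C8-H7 forms, and B7-H7 breaks. Two bonds form and one breaks, boron ends up on C9, and H7 ends up on C8.

As drawn, from left to right, this step is a hydroboration of an alkyne by a free monomeric borane, boron and hydrogen adding to one side over four centres.

The forecaster pictured the alkyne donating into the empty boron p orbital to give a pi complex, with the hydride then migrating to C8. It expected an easy approach to a very electrophilic boron. The forecaster reasoned that the cyano group would raise the barrier slightly through its inductive pull. It expected the pi complex to stabilise the system before the four-centre transition state. For the energy of the whole step, the forecaster reasoned that a boron-hydrogen bond and a carbon-carbon pi bond would be traded for a strong boron-carbon bond and a carbon-hydrogen bond. It expected the product to be stabilised and the alkyne pi bond to be weak.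

What follows is electronic energy at ωB97M-V/def2-TZVP on geometries from B3LYP-D3(BJ)/def2-SVP in the gas phase wherever nothing else is named, with each barrier counted from the separated molecules.

The calculation finds a barrier in electronic energy above the separated molecules at ωB97M-V/def2-TZVP//B3LYP-D3(BJ)/def2-SVP in the gas phase that comes to 3.1 kcal/mol. For the climb itself, the blind forecast of 6.0 kcal/mol for the barrier in electronic energy above the separated molecules at ωB97M-V/def2-TZVP//B3LYP-D3(BJ)/def2-SVP in the gas phase lies 2.9 kcal/mol over the calculated value.

Now the kinds of energy, one at a time. Zero-point energy is the energy of vibration that each molecule keeps even in its lowest vibrational state. With that term in place, the step has a barrier in electronic energy with zero-point energy above the separated molecules at ωB97M-V/def2-TZVP//B3LYP-D3(BJ)/def2-SVP in the gas phase that comes to 5.0 kcal/mol. Going from electronic energy to electronic energy with zero-point energy at B3LYP-D3(BJ)/def2-SVP in the gas phase raises the barrier, counted from the separated molecules, by 1.9 kcal/mol.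

Thermal terms come next, and the step shows a barrier in enthalpy above the separated molecules at ωB97M-V/def2-TZVP//B3LYP-D3(BJ)/def2-SVP in the gas phase that comes to 4.1 kcal/mol. Going from electronic energy to enthalpy at B3LYP-D3(BJ)/def2-SVP in the gas phase moves the barrier, counted from the separated molecules, by 1.0 kcal/mol, which counts as about the same.

Free energy brings in a barrier in free energy (harmonic, 1 atm) above the separated molecules at ωB97M-V/def2-TZVP//B3LYP-D3(BJ)/def2-SVP in the gas phase that comes to 17.0 kcal/mol. Going from electronic energy to free energy (harmonic, 1 atm) at B3LYP-D3(BJ)/def2-SVP in the gas phase raises the barrier, counted from the separated molecules, by 13.9 kcal/mol.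

Two choices remain open here: the treatment of the low modes and the standard state. Changing the low modes alone gives a barrier in free energy (low modes after Grimme, 1 atm) above the separated molecules at ωB97M-V/def2-TZVP//B3LYP-D3(BJ)/def2-SVP in the gas phase that comes to 17.4 kcal/mol. Changing the standard state alone gives a barrier in free energy (harmonic, 1 M) above the separated molecules at ωB97M-V/def2-TZVP//B3LYP-D3(BJ)/def2-SVP in the gas phase that comes to 15.1 kcal/mol. With both changes in place, the step has a barrier in free energy (low modes after Grimme, 1 M) above the separated molecules at ωB97M-V/def2-TZVP//B3LYP-D3(BJ)/def2-SVP in the gas phase that comes to 15.5 kcal/mol.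

The last question is where the step leads.

The path ends with a reaction energy in electronic energy between the minima at the two ends of the path at ωB97M-V/def2-TZVP//B3LYP-D3(BJ)/def2-SVP in the gas phase that comes to -50.6 kcal/mol.

The geometry method gives a reaction energy in electronic energy between the minima at the two ends of the path at B3LYP-D3(BJ)/def2-SVP in the gas phase that comes to -53.4 kcal/mol.

The separated sides give a reaction energy in electronic energy between the separate, relaxed molecules of the two sides at ωB97M-V/def2-TZVP//B3LYP-D3(BJ)/def2-SVP in the gas phase that comes to -54.4 kcal/mol.

The blind forecast of -38.0 kcal/mol for the reaction energy in electronic energy between the separate, relaxed molecules of the two sides at ωB97M-V/def2-TZVP//B3LYP-D3(BJ)/def2-SVP in the gas phase lies 16.4 kcal/mol over the calculated value.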